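`Br[C:7]#[N+:4][O-:9].COC(=O)[C:2](NC(C)=O)=[CH2:1]`

Take the bonds C7-C1 and O9-C2, the two you have to make, and read them off the reaction as drawn: `Br[C:7]#[N+:4][O-:9].COC(=O)[C:2](NC(C)=O)=[CH2:1]>>COC(=O)[C@@:2]1(NC(C)=O)[O:9][N:4]=[C:7](Br)[CH2:1]1`. The step drawn here, read from left to right, is a 1,3-dipolar cycloaddition of a nitrile oxide to an alkene.

What stands on the left? The first molecule is the nitrile oxide: C7 carries a bromine and a triple bond to N4, and N4, with a formal plus charge, is bonded to O9, with a formal minus charge. The second is the alkene: C1 is a methylene end, joined by a double bond to C2, and C2 bears a methyl ester group and an acetylamino group, the latter through its nitrogen. And on the right? You have one neutral molecule with a ring of five atoms, running C2, O9, N4, C7, C1 and back to C2. Now look at the new links: C7-C1 joins the nitrile oxide's carbon to the methylene end, and O9-C2 joins its oxygen to the alkene carbon with the two groups. What is gone? No pair of bonded atoms comes apart as drawn. C1-C2 drops to a single bond, and C7-N4, triple on the left, is drawn double on the right. C2 ends with four different neighbours, and the product is drawn with one defined configuration there.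

Reaction energies are differences between the separate, relaxed molecules of the two sides; all energies are electronic energies in the gas phase; the geometries come from B3LYP-D3(BJ)/def2-SVP and stay the same at both levels. This step's reaction energy reads -46.4 kcal/mol at B3LYP-D3(BJ)/def2-SVP and -43.3 kcal/mol at B3LYP-D3(BJ)/def2-TZVP; the shift is +3.1 kcal/mol. In this class, with 1,539 steps counted, the median shift is +4.4 kcal/mol, with eight of ten between +3.3 kcal/mol and +5.6 kcal/mol; among those counted, this step lies under that span. As to a further step of the class, the reaction energy at B3LYP-D3(BJ)/def2-TZVP is estimated as the one at B3LYP-D3(BJ)/def2-SVP plus 4.4 kcal/mol; 1.2 kcal/mol is the margin (how far that span reaches from its median); it is the shift's spread that the margin measures: how near either level comes to the true value is another matter. Worked on this step, -46.4 kcal/mol plus 4.4 kcal/mol makes -42.0 kcal/mol, where B3LYP-D3(BJ)/def2-TZVP gives -43.3 kcal/mol, 1.3 kcal/mol away, outside the margin. This step's reaction energy is better taken from ωB97M-V/def2-TZVP, which on the same geometries gives -55.5 kcal/mol.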